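`CS[C:7](=[S:3])[O:5][c:1]1ccccc1>>CS[C:7]([S:3][c:1]1ccccc1)=[O:5]`

`CS[C:7](=[S:3])[O:5][c:1]1ccc(C(C)=O)cc1>>CS[C:7]([S:3][c:1]1ccc(C(C)=O)cc1)=[O:5]`

As drawn, from left to right, either reaction is a 1,3 shift of an aryl group from oxygen to sulfur in O-aryl thiono compounds.

One group is all that separates the two structures: the ring carbon opposite C1 carries a hydrogen atom in the hydrogen member and an acetyl group in the acetyl member. Now the shared skeleton. In each reactant, C7 has three neighbours: S3 through a double bond, O5 through a single bond, and the sulfur of a methylthio group. O5 links C7 to C1, a carbon of the aromatic ring.

Bond changes, same for both: C1-S3 forms and C1-O5 breaks, so the ring ends up on sulfur. In the same step, O5-C7 rises to a double bond and C7-S3 drops to a single bond. The methylthio group stays on C7 throughout.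

Where's the acetyl group? Not on an atom that gains or loses a bond, and not next to one: two ring atoms lie between its ring carbon and C1 along either side of the ring. It is drawn unchanged on both sides of the arrow.

Products: C7 is now a carbonyl carbon, double-bonded to O5, and carries two sulfurs, the methylthio sulfur and S3, which bears the ring.

Either member's barrier starts from the reactant at its lowest located minimum; each structure is optimised at B3LYP-D3(BJ)/def2-SVP, and the harmonic frequencies are computed on it at the same level; no lower barrier is named where the two lie within 1.0 kcal/mol; the level B3LYP-D3(BJ)/def2-SVP and the gas phase apply to every barrier here; 298.15 K and 1 atm, ideal gas, are the conditions of the free energies.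

In electronic energy one finds a barrier of 40.4 kcal/mol for the hydrogen member and of 38.5 kcal/mol for the acetyl member: the acetyl member has the lower barrier, by 1.9 kcal/mol.

In free energy the calculation gives 39.5 kcal/mol for the hydrogen member and 38.6 kcal/mol for the acetyl member; with 0.9 kcal/mol between the two, the barriers are too close to call.

The barriers move by -0.9 kcal/mol for the hydrogen member and by +0.1 kcal/mol for the acetyl member between electronic energy and free energy; the gap, the acetyl member's barrier less the hydrogen member's, goes from -1.9 kcal/mol to -0.9 kcal/mol: a move of 1.0 kcal/mol.

Over 160 counted pairs, made of 145 reactions of this class, a barrier's move has a median size of 1.4 kcal/mol, a gap's move one of 0.3 kcal/mol, and eight of ten gaps move by no more than 0.5 kcal/mol; the order that is called in electronic energy, in 41 pairs, stands in free energy in 29, is turned round in none and is too close to call in 12; this pair is one of those counted.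

Should a further pair of this class come up, the gap in free energy is usually found within 0.5 kcal/mol of the gap in electronic energy; against a gap's 0.3 kcal/mol, a barrier's own median move is 1.4 kcal/mol: twice as much or more; how true the harmonic treatment is lies outside these numbers.

This pair's own move of the gap, 1.0 kcal/mol, lies beyond the 0.5 kcal/mol that covers eight cases of ten; the order of the two is called in electronic energy and too close to call in free energy.

How often such an estimate holds was counted on some computed cases of the class; for further cases it may hold less often.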